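The bond to be made in `FC(F)C[C:8](CC(F)F)=[O+:5][O-:3]>>FC(F)C[C:8]1(CC(F)F)[O:3][O:5]1` is C8-O3. C8-O5, drawn double on the left, drops to a single bond. None of the drawn bonds breaks, and the two oxygen atoms stay joined to each other on both sides. As drawn, from left to right, this step is a closure of a carbonyl oxide to a dioxirane. In the starting structure `[O-:3][O+:5]=[C:8](CC(F)F)CC(F)F`, C8 carries two difluoroethyl groups and is bonded to O5 alone among the oxygen atoms. O5 stands in the middle of the chain C8, O5, O3 and bears a positive formal charge, while the terminal atom O3 bears a negative one. O3 has a single bond to O5 and no bond to C8, so the new bond joins the two ends of this chain. The product `FC(F)C[C:8]1(CC(F)F)[O:3][O:5]1` has a three-membered ring. On the right, C8 is bonded to both oxygen atoms, each oxygen atom carries two ring bonds, and the drawing holds no formal charge. The two difluoroethyl groups stand on C8 on both sides and take no part in the bond changes as drawn. What the drawing leaves open is the energy along the path and the place of the transition state on it. For all that comes, unless something else is named, an energy here is an electronic energy at B3LYP-D3(BJ)/def2-SVP in the gas phase, and a barrier is counted from the minimum at the reactant end of the path. Charges are IAO charges and bond orders are Wiberg bond orders in the IAO basis. Where does the transition state lie on the way from the one structure to the other? The transition state lies at 7% of the stretch of the path in which the bonds change. The atoms to look at there are C8 and O3: 7% into the stretch of the path in which the bonds change, the electronic energy at B3LYP-D3(BJ)/def2-SVP in the gas phase stands at 21.4 kcal/mol above the minimum at the reactant end of the path; C8-O3 is 2.00 Å long (bond order 0.37). How high is the barrier of this step? The calculation gives a barrier in electronic energy above the minimum at the reactant end of the path at B3LYP-D3(BJ)/def2-SVP in the gas phase that comes to 21.4 kcal/mol. Beside it stands a barrier in electronic energy above the minimum at the reactant end of the path at ωB97M-V/def2-TZVP//B3LYP-D3(BJ)/def2-SVP in the gas phase that comes to 19.1 kcal/mol. How far has the bond change come at the transition state? Judged by how far the bond change has come at the transition state, 11% (under 40% early, over 60% late), the transition state is early; the per cent of the stretch says where it lies on the way, which is another measure. At what point of the stretch does C8-O3 stand at the midpoint of its change? C8-O3 is half changed at 41% of the stretch of the path in which the bonds change. The path runs in one stage. Next, the bond to look at is once more C8-O3: 94% into the stretch of the path in which the bonds change, the electronic energy at B3LYP-D3(BJ)/def2-SVP in the gas phase stands at 6.5 kcal/mol below the minimum at the reactant end of the path; C8-O3 is 1.49 Å long (bond order 0.87). At 94% of that stretch the path is not yet at its end: the energy there lies 13.1 kcal/mol above the minimum at the product end of the path. The step has a -19.6 kcal/mol reaction energy in electronic energy between the minima at the two ends of the path at B3LYP-D3(BJ)/def2-SVP in the gas phase.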